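What happens to the bonds of the step `C[S:4][O:7][C@@H:8](c1cccc(F)c1)[C:2]#[CH:5]>>C[S@@:4]([CH:5]=[C:2]=[CH:8]c1cccc(F)c1)=[O:7]`, and how high is its barrier? The reactant `[CH:5]#[C:2][C@@H:8]([O:7][S:4]C)c1cccc(F)c1` has a methyl group on sulfur S4, while carbon C8 bears a hydrogen, a phenyl ring with fluorine at its meta position, and a terminal alkyne made of C2 and C5. The reacting atoms lie in one chain: S4 is bonded to O7, O7 to C8, C8 to C2, and C2 by a triple bond to C5, which bears a hydrogen. C8 is a stereocentre, drawn with one defined configuration. The product is `C[S@:4](=[O:7])[CH:5]=[C:2]=[CH:8]c1cccc(F)c1`. The step drawn here, read from left to right, is a [2,3]-sigmatropic rearrangement of a propargylic sulfenate to an allenyl sulfoxide. Five bonds change: one forms, one breaks, and three change their order. S4 and C5 stand unbonded in the reactant, and C5-S4 forms, joining sulfur to the alkyne terminus. C8-O7 breaks, so O7 remains on sulfur alone. O7-S4 rises to a double bond. C5-C2 drops from a triple to a double bond, and C2-C8 rises to a double bond, so C2 is now the central carbon of an allene. At the saddle point, S4, O7, C8, C2 and C5 form a ring of five atoms. In the product, S4 bears the methyl group, the oxygen and C5, and it is drawn with a defined configuration. C5 bears its hydrogen and S4, and C8 bears its hydrogen and the aryl ring, with no stereo mark. The methyl group and the aryl ring take part in no bond change. On geometries from B3LYP-D3(BJ)/def2-SVP throughout: electronic energies in the gas phase, with barriers from the reactant at its lowest located minimum. Between B3LYP-D3(BJ)/def2-SVP and ωB97M-V/def2-TZVP this step's barrier moves by +3.6 kcal/mol: from 18.4 kcal/mol to 22.0 kcal/mol. Among the 65 steps of its class computed alike the median move is +1.4 kcal/mol; between 0.0 kcal/mol and +2.8 kcal/mol lie eight of ten: this step lies over the upper end of that span. For a next step of this class computed alike: add the class's median to the barrier at B3LYP-D3(BJ)/def2-SVP and allow for 1.4 kcal/mol: in eight of ten or more of these steps the sum lay that near the barrier at ωB97M-V/def2-TZVP. For this step the sum did not come within the allowance: 19.8 kcal/mol, 2.2 kcal/mol from its barrier at ωB97M-V/def2-TZVP; without the median added the miss is 3.6 kcal/mol; this step is one of the 65 steps counted.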